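We start at the board with what the drawing gives us: `O=c1o[cH:3][c:6](C(F)(F)F)[cH:4][cH:5]1.Br[C:2]#[CH:7]>>O=C1O[C@@H:3]2[C:6](C(F)(F)F)=[CH:4][C@H:5]1[CH:7]=[C:2]2Br`. In the ring, C3 carries the ring oxygen, and C5 sits next to the carbonyl carbon. The trifluoromethyl group stands on C6, which is bonded to C3 and C4. On the alkyne, bromine sits on C2, and C7 carries a hydrogen. The step drawn here, read from left to right, is a Diels-Alder reaction of a 2-pyrone with an alkyne. Two bonds form, C5-C7 and C3-C2. Reading the product, we see the ring oxygen and the carbonyl carbon bridging C3 and C5, with bromine still on C2 and the trifluoromethyl group still on C6.

What might one make of this from the structures alone? The forecaster reasoned that a concerted step should pass a single transition state and run in one stage. The forecaster reasoned that neither partner was strongly activated to suit the other, and it concluded that no such matching would lower the barrier. The forecaster mistook C3, next to the ring oxygen, for the most nucleophilic end of the diene, which here is C5. It reasoned that C2 would accept electron density well, with bromine on it. It thought C5 would be depleted by the carbonyl group and the trifluoromethyl group, probably wrongly, since the end that these groups mainly deplete is C3. The forecaster concluded that C3-C2 would form sooner and that C5-C7 would lag. It assumed a mild overall energy change and partial bonding at the transition state, and it pictured that point as central.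

Now for the calculation, with two conventions to write in the corner of the board. The level is B3LYP-D3(BJ)/def2-SVP in the gas phase and the energies are given in electronic energy, unless something else is named; a barrier is counted from the complex of the two partners. For the bonds, the bond orders are of Wiberg's kind, in the IAO basis and the charges are IAO charges.

We put our finger on C5-C7 and C3-C2 and walk the path: at 1% of the stretch of the path in which the bonds change the electronic energy at B3LYP-D3(BJ)/def2-SVP in the gas phase is 13.3 kcal/mol above the complex of the two partners, with C5-C7 at 2.63 Å (bond order 0.05), C3-C2 at 2.66 Å (0.05). Where does the transition state lie? The transition state comes at 38% of the stretch of the path in which the bonds change. The blind forecast that the transition state would be central does not hold: the two forming bonds have made 32% of their change in bond order at the transition state, on average: by that measure (under 40% early, over 60% late) it is early; where it lies on the way, in per cent of the stretch, is another measure.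

We turn to the climb. For this step the calculation gives a barrier in electronic energy above the complex of the two partners at ωB97M-V/def2-TZVP//B3LYP-D3(BJ)/def2-SVP in the gas phase that comes to 27.9 kcal/mol. Beside it stands a barrier in electronic energy above the complex of the two partners at B3LYP-D3(BJ)/def2-SVP in the gas phase that comes to 24.8 kcal/mol. The blind forecast of 27.0 kcal/mol for the barrier in electronic energy above the complex of the two partners at B3LYP-D3(BJ)/def2-SVP in the gas phase came out 2.2 kcal/mol too high.

How do the two forming bonds stand against each other at the saddle point? At the transition state, C3-C2 and C5-C7 are about equally far along. And do they change together or one after the other? C3-C2 is half changed at 49% of the stretch of the path in which the bonds change, and C5-C7 is half changed at 53% of that stretch. The blind forecast that C3-C2 would change before C5-C7 along the path stays open: the calculation does not settle it.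

As for the shape of the whole path, the forecast that the path would run in one stage holds: along the path the bonds change in one stage.

We read C5-C7 and C3-C2 once more on the board: at 98% of the stretch of the path in which the bonds change the electronic energy at B3LYP-D3(BJ)/def2-SVP in the gas phase is 22.8 kcal/mol below the complex of the two partners, with C5-C7 at 1.69 Å (bond order 0.90), C3-C2 at 1.57 Å (0.95). At 98% of that stretch the path is not yet at its end: the energy there lies 14.4 kcal/mol above the minimum at the product end of the path. Next comes a reaction energy in electronic energy between the minima at the two ends of the path at B3LYP-D3(BJ)/def2-SVP in the gas phase that comes to -37.2 kcal/mol. At this level, the step runs further downhill than the mild overall energy change that the forecaster assumed.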